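Read as drawn, `COC/[CH:1]=[CH:6]/[CH:3]=[CH2:2].FC[CH:5]=[O:9]>>COC[C@H:1]1[CH:6]=[CH:3][CH2:2][C@@H:5](CF)[O:9]1` puts a methoxymethyl group directly on C1, a terminal carbon of the diene `[CH2:2]=[CH:3]/[CH:6]=[CH:1]/COC`, and a fluoromethyl group directly on C5, the carbonyl carbon of the aldehyde `[O:9]=[CH:5]CF`. C2, the other terminal carbon of the diene, bears no substituent, and O9 is the carbonyl oxygen. Two bonds form, C2-C5 and C1-O9, and the product `COC[C@H:1]1[CH:6]=[CH:3][CH2:2][C@@H:5](CF)[O:9]1` is a six-membered ring that contains O9. In that ring C3-C6 is the double bond, while C2-C3, C6-C1 and C5-O9 are single.

The comparison is the hydrogen member, in which the diene `[CH2:2]=[CH:3][CH:6]=[CH2:1]` has hydrogen in place of the methoxymethyl group at C1 and meets the same aldehyde, giving `FC[C@@H:5]1[CH2:2][CH:3]=[CH:6][CH2:1][O:9]1`. The one change thus sits on an atom that gains a bond: C1 belongs to C1-O9 and stands at the opposite end of the diene from C2-C5.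

Three questions stay open at this stage. What does the methoxymethyl group do to the barrier? How does C1-O9, the bond at the carbon that carries the group, compare between the two transition states? And does anything change at the unsubstituted end, where C2-C5 forms?

The first question needs an energy. The level is ωB97M-V/def2-TZVP//B3LYP-D3(BJ)/def2-SVP in the gas phase, the energies are given in electronic energy and a barrier is counted from the separated molecules, unless something else is named. In the calculation, from the hydrogen member to the methoxymethyl member the barrier in electronic energy above the separated molecules at ωB97M-V/def2-TZVP//B3LYP-D3(BJ)/def2-SVP in the gas phase goes down by 4.2 kcal/mol, from 22.3 kcal/mol to 18.1 kcal/mol.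

The two saddle points can now be examined bond by bond. Charges are IAO charges and bond orders are Wiberg bond orders in the IAO basis, at B3LYP-D3(BJ)/def2-SVP. The group stands on C1. The bond to ask about next is C1-O9. How long is it in each structure? C1-O9 at the transition state of the methoxymethyl member, 2.12 Å, is longer than that bond at the transition state of the hydrogen member, 2.06 Å. What charge does C1 carry at that point, with the methoxymethyl group or with hydrogen in its place? The charge on C1 at the transition state of the hydrogen member, -0.13 e, is more negative than that at the transition state of the methoxymethyl member, 0.00 e. O9 is the other atom of this bond: the charge on O9 at the transition state of the hydrogen member, -0.45 e, is more positive than that at the transition state of the methoxymethyl member, -0.48 e.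

Turning to the terminus that carries no substituent, where C2 meets C5, the two members are about the same in the C2-C5 distance, the charge on C2 and the charge on C5, all at the transition state.

How far has each new bond come within one structure? Setting the two new bonds against each other, C2-C5 is further along than C1-O9 at the transition state of the methoxymethyl member. On the position of each saddle point along the path, the transition state of the methoxymethyl member is early, and the transition state of the hydrogen member is central.

Where does the step end? As computed for the two product rings, the reaction energy in electronic energy between the separate, relaxed molecules of the two sides at ωB97M-V/def2-TZVP//B3LYP-D3(BJ)/def2-SVP in the gas phase for the hydrogen member, -29.8 kcal/mol, and that for the methoxymethyl member, -30.6 kcal/mol, are about the same.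

The calculation also has the barriers at the level of the geometries: the barrier in electronic energy above the separated molecules at B3LYP-D3(BJ)/def2-SVP in the gas phase for the methoxymethyl member, 11.4 kcal/mol, is lower than that for the hydrogen member, 16.4 kcal/mol.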